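If one and the same allyl shift can run over a chair or over a boat, how high is the barrier on each route? The reaction as drawn is `C[N+:2]([B-:3](F)(F)[CH2:9][C:8](c1ccccc1F)=[CH2:5])=[CH2:4]>>C[N:2]([B:3](F)F)[CH2:4][CH2:5][C:8](c1ccccc1F)=[CH2:9]`.

Read the starting structure `C[N+:2]([B-:3](F)(F)[CH2:9][C:8](c1ccccc1F)=[CH2:5])=[CH2:4]` from the nitrogen outward. N2 carries a methyl group and a double bond to the methylene carbon C4, and it holds a formal plus charge. It is also bonded to B3, which holds the formal minus charge and carries two fluorines. From B3 a methylene carbon, C9, leads on to C8. C8 bears a fluorophenyl ring, with the fluorine on the ring carbon next to the point of attachment, and it has a double bond to the end methylene C5. Count along the chain from C4 through N2, B3, C9 and C8 to C5 and there are six atoms; joining C4 to C5 closes them into a ring.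

In the step, C5-C4 forms and C9-B3 breaks. C5-C8 drops to a single bond, C8-C9 rises to a double bond, and N2-C4 drops to a single bond. The product is `[CH2:9]=[C:8]([CH2:5][CH2:4][N:2](C)[B:3](F)F)c1ccccc1F`. There B3 has three bonds, to N2 and to its two fluorines, neither formal charge remains, and C8 still carries the fluorophenyl ring.

Both routes make and break these same bonds, between the same two structures. What separates them is the shape at the saddle point: on one route the six reacting atoms lie roughly as in the chair form of cyclohexane, on the other roughly as in its boat form. How far has each bond come at each saddle point? How high is each barrier, counted from the shared starting structure? And what differs between the two saddle points?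

Start with the new bond. The charges are IAO charges and the bond orders are of Wiberg's kind, in the IAO basis, at B3LYP-D3(BJ)/def2-SVP. For the chair, C5-C4 has covered 39% of the way to its product bond order at the transition state of the allyl shift over the chair path. For the boat, C5-C4 has covered 47% of the way to its product bond order at the transition state of the allyl shift over the boat path.

Now the heights. The level is ωB97M-V/def2-TZVP//B3LYP-D3(BJ)/def2-SVP in the gas phase, the energies are given in electronic energy and a barrier is counted from the reactant at its lowest located minimum, unless something else is named. In the calculation, going from the allyl shift over the boat path to the allyl shift over the chair path lowers the barrier in electronic energy above the reactant at its lowest located minimum at ωB97M-V/def2-TZVP//B3LYP-D3(BJ)/def2-SVP in the gas phase by 7.5 kcal/mol, from 16.9 kcal/mol to 9.4 kcal/mol. The allyl shift over the chair path is favoured over the allyl shift over the boat path, of the paths computed. For comparison, the barrier in electronic energy above the reactant at its lowest located minimum at B3LYP-D3(BJ)/def2-SVP in the gas phase on the allyl shift over the boat path, 12.4 kcal/mol, is higher than that on the allyl shift over the chair path, 4.8 kcal/mol. Across the whole step, the reaction energy in electronic energy between the reactant and the product, each at its lowest located minimum at ωB97M-V/def2-TZVP//B3LYP-D3(BJ)/def2-SVP in the gas phase on the allyl shift over the boat path, -24.3 kcal/mol, and that on the allyl shift over the chair path, -24.4 kcal/mol, are about the same.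

What differs at the saddle points themselves? Charge comes next: the two paths are about the same in the charge on C5, the charge on C9 and the charge on C4, all at the transition state. On the boron, the calculation has 0.58 e on B3 at the transition state of the allyl shift over the chair path beside 0.60 e on B3 at the transition state of the allyl shift over the boat path.

Which of the two bonds has come further inside the chair saddle point? At the transition state of the allyl shift over the chair path, C5-C4 is further along than C9-B3. Where does each saddle point stand along its path? The transition state of the allyl shift over the chair path is early, and the transition state of the allyl shift over the boat path is central.

For the bond that breaks, the share of its change in bond order that C9-B3 has made at the transition state of the allyl shift over the chair path, 21%, is smaller than that at the transition state of the allyl shift over the boat path, 35%. Does the barrier go along with the share of its change that C9-B3 has made at the transition state?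

In this pair the lower barrier in electronic energy above the reactant at its lowest located minimum at ωB97M-V/def2-TZVP//B3LYP-D3(BJ)/def2-SVP in the gas phase goes with the smaller share of its change in bond order that C9-B3 has made at the transition state.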